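Which bonds change in this step, and what barrier does the calculation give it? In `[CH2:7]=[N+:4]=[N-:1].CC[C:3](C)=[S:2]>>CC[C@@:3]1(C)[N:1]=[N:4][CH2:7][S:2]1`, C7 is a methylene carbon double-bonded to N4, N4 carries the formal positive charge and is double-bonded to the terminal N1, which carries the formal negative charge, and C3 bears a methyl group, an ethyl group and the doubly bonded sulfur S2. As drawn, from left to right, this step is a 1,3-dipolar cycloaddition of a diazo compound to a thiocarbonyl group. Two bonds form: C7-S2 joins the methylene carbon to sulfur, and N1-C3 joins the terminal nitrogen to the thiocarbonyl carbon. C7-N4 drops to a single bond, and S2-C3 drops to a single bond. The product is a ring of five atoms, C3, N1, N4, C7 and S2, with no formal charges, and C3 in it bears four different groups, drawn with one defined configuration. The zero of every barrier is the separated molecules; one level serves throughout, B3LYP-D3(BJ)/def2-SVP, and the energies are electronic; no structure was relaxed in a solvent model: each such model acts on the gas-phase geometries as they are. This step has a barrier of 2.7 kcal/mol in the gas phase and one of 3.5 kcal/mol in a conductor-like polarizable continuum model of acetonitrile, a shift of +0.8 kcal/mol with the change of medium. Among the steps counted for the class, 46 in all, the same change of medium shifts the barrier by +1.8 kcal/mol in the median, and by +0.8 kcal/mol to +2.6 kcal/mol in eight of ten; this step belongs to those counted and lies at the lower edge of that span. Turning to a further step of this class, its barrier in the gas phase plus 1.8 kcal/mol stands for the one in the conductor-like model of acetonitrile; the margin that goes with the estimate is 1.0 kcal/mol, the farthest that the span runs from its median; such a margin leaves the continuum model's own error aside; at 1.0 kcal/mol the margin is over half of the median's 1.8 kcal/mol: the rule says which way the barrier shifts rather than how far. Taking this step as the case, 2.7 kcal/mol plus 1.8 kcal/mol is 4.5 kcal/mol; in the conductor-like model of acetonitrile the calculation finds 3.5 kcal/mol, so that 1.0 kcal/mol lies between the two, inside the margin; had nothing been added, only 0.8 kcal/mol would lie between the two: this step is served better without the rule.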